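`C[C:5]1=[C:1](c2ccccc2F)[CH2:4][N:8]=[N:9][CH2:7]1`

Start with the ring, and with what hangs on it. C1 carries the ortho-fluorophenyl group, and its neighbour C5 carries a methyl group. These two carbons share the ring double bond. C4 is a methylene carbon between C1 and N8, and C7 is a methylene carbon between C5 and N9. N8 and N9 are joined by a double bond. Here is the step as drawn: `C[C:5]1=[C:1](c2ccccc2F)[CH2:4][N:8]=[N:9][CH2:7]1>>C[C:5]([C:1](c1ccccc1F)=[CH2:4])=[CH2:7].[N:8]#[N:9]`.

The step drawn here, read from left to right, is a retro-Diels-Alder loss of dinitrogen from a 3,6-dihydropyridazine to a diene.

What has to change? C4-N8 and C7-N9 break, C4-C1 and C5-C7 rise to double bonds, N9-N8 rises to a triple bond, and C1-C5 drops to a single bond.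

What would you expect from that? From the structures one would expect both carbon-nitrogen bonds to break in one concerted pericyclic event. The forecaster reasoned that breaking two sigma bonds at once would set the height of the barrier. The forecaster argued that the methyl and aryl groups would stabilise the new diene by conjugation, and it expected that to ease the barrier somewhat. The forecaster thought that the new nitrogen-nitrogen triple bond would outweigh the cost of the two carbon-nitrogen bonds, and it expected a step that runs strongly downhill.

So how high is the barrier? Barriers are counted from the reactant at its lowest located minimum; unless something else is named they are given in electronic energy, in the gas phase, at ωB97M-V/def2-TZVP//B3LYP-D3(BJ)/def2-SVP. The calculation arrives at a 14.7 kcal/mol barrier in electronic energy above the reactant at its lowest located minimum at ωB97M-V/def2-TZVP//B3LYP-D3(BJ)/def2-SVP in the gas phase. On the height of this climb, the blind forecast of 33.0 kcal/mol for the barrier in electronic energy above the reactant at its lowest located minimum at ωB97M-V/def2-TZVP//B3LYP-D3(BJ)/def2-SVP in the gas phase was 18.3 kcal/mol too high.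

Is that the only number you could quote? Zero-point energy is the vibrational energy that a molecule keeps even in its lowest state. With that term in place, you have a 12.9 kcal/mol barrier in electronic energy with zero-point energy above the reactant at its lowest located minimum at ωB97M-V/def2-TZVP//B3LYP-D3(BJ)/def2-SVP in the gas phase. And the enthalpy? Here you find a 13.1 kcal/mol barrier in enthalpy above the reactant at its lowest located minimum at ωB97M-V/def2-TZVP//B3LYP-D3(BJ)/def2-SVP in the gas phase. Free energy comes next, with a 12.9 kcal/mol barrier in free energy (harmonic, 1 atm) above the reactant at its lowest located minimum at ωB97M-V/def2-TZVP//B3LYP-D3(BJ)/def2-SVP in the gas phase. Change the treatment of the low modes and you arrive at a 12.9 kcal/mol barrier in free energy (low modes after Grimme, 1 atm) above the reactant at its lowest located minimum at ωB97M-V/def2-TZVP//B3LYP-D3(BJ)/def2-SVP in the gas phase. The standard state is the last choice, and it brings a 12.9 kcal/mol barrier in free energy (low modes after Grimme, 1 M) above the reactant at its lowest located minimum at ωB97M-V/def2-TZVP//B3LYP-D3(BJ)/def2-SVP in the gas phase.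

Now keep the structures and change the method. With the saddle point and the minima on both sides kept as optimised at B3LYP-D3(BJ)/def2-SVP, the barrier in electronic energy above the reactant at its lowest located minimum in the gas phase comes to 11.6 kcal/mol at B3LYP-D3(BJ)/def2-SVP, 11.1 kcal/mol at B3LYP/6-31G(d), 15.7 kcal/mol at ωB97X-D/6-311+G(d,p), 15.7 kcal/mol at ωB97X-D/def2-TZVP and 14.7 kcal/mol at ωB97M-V/def2-TZVP. How far does one such change move the barrier? In electronic energy in the gas phase, the change from B3LYP-D3(BJ)/def2-SVP to ωB97X-D/def2-TZVP//B3LYP-D3(BJ)/def2-SVP raises the barrier, counted from the reactant at its lowest located minimum, by 4.1 kcal/mol.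

What about a solvent? Going from the gas phase to the SMD (solvation model based on density) continuum model of toluene at B3LYP-D3(BJ)/def2-SVP, in electronic energy, raises the barrier, counted from the reactant at its lowest located minimum, by 1.9 kcal/mol. Going from the gas phase to the SMD (solvation model based on density) continuum model of acetonitrile at B3LYP-D3(BJ)/def2-SVP, in electronic energy, raises the barrier, counted from the reactant at its lowest located minimum, by 3.1 kcal/mol.

Where does the step lead? The path ends with a reaction energy in electronic energy between the minima at the two ends of the path at ωB97M-V/def2-TZVP//B3LYP-D3(BJ)/def2-SVP in the gas phase that comes to -34.5 kcal/mol. The blind forecast of -45.0 kcal/mol for the reaction energy in electronic energy between the separate, relaxed molecules of the two sides at ωB97M-V/def2-TZVP//B3LYP-D3(BJ)/def2-SVP in the gas phase was 10.8 kcal/mol too low.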